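Start at the reactant end of the path, where no bond has begun to change yet: a ketone and a borane are already sitting together as one adduct, the oxygen of cyclopentanone bound to the boron of dimethylborane. The reaction as drawn is `C[BH-:8](C)[O+:7]=[C:2]1CCCC1>>C[B:8](C)[O:7][CH:2]1CCCC1`. As drawn, from left to right, this step is a hydride shift from boron to carbon in the Lewis adduct of a borane and a carbonyl compound.

Look at the boron end. In the reactant B8 has four neighbours: two methyl groups, the hydrogen H8 and the oxygen O7. As drawn, B8 carries a formal negative charge and O7 a formal positive charge. Now the carbon end. C2 is the old carbonyl carbon, joined to O7 by a double bond and to two ring carbons by single bonds, and it bears no hydrogen in the reactant. The ring has five members, all of them carbon, and the four besides the carbonyl carbon are plain methylene groups with no substituent on any of them.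

The job of this step can be read straight off the two drawings. H8 moves from boron to carbon: H8-C2 forms and B8-H8 breaks. C2-O7 drops to a single bond. B8-O7 is drawn as a single bond on both sides. B8 and C2 are each joined to O7 in both drawings, so H8 travels between two atoms that are neighbours of the same oxygen.

Now count again at the product end. B8 has three neighbours, the two methyl groups and O7, and carries no formal charge. O7 has two single bonds, one to B8 and one to C2, and carries no formal charge either. C2 has four single bonds: to O7, to the former H8 and to its two ring neighbours. The two methyl groups on B8 and the four methylene groups keep their bonds as drawn. To a synthetic chemist the product is a familiar sight: the ketone is gone, and in its place stands a cyclopentyl oxygen still capped by the dimethylboron unit, an alcohol in all but the last step of work-up.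

Between those two drawings lies a saddle point, and the path was followed from it down to both ends.

A bond's progress is the share made of its change in Wiberg bond order from end to end of the path; the energies, electronic, in the gas phase, at B3LYP-D3(BJ)/def2-SVP, count from the minimum at the reactant end of the path. This step's barrier is 13.2 kcal/mol and its reaction energy -37.2 kcal/mol. The saddle point has H8-C2 at 1.92 Å (bond order 0.11) and B8-H8 at 1.26 Å (bond order 0.78). There the two forming and breaking bonds have come 14% of their way on the mean; in its class, 85 steps computed alike, the median is 10% and eight of ten lie between 4% and 14%: this step lies at the upper edge of that span, within a point of its end. Of these steps the half with a reaction energy of -37.5 kcal/mol or under has its saddle points at a median of 12%, the other half at 10%: 2 points apart, the more downhill half the further along, but step by step the tie is weak (a correlation of -0.16 between reaction energy and progress; short of -0.50): in this class the two halves do not part clearly; this step is of the less downhill half. The 116 classes computed alike, cut in three by their median reaction energies: in the most downhill third (-107.7 kcal/mol to -31.9 kcal/mol) the classes' saddle points lie at a median of 27%, in the middle third at 40%, in the third at the uphill end (-6.0 kcal/mol to +37.8 kcal/mol) at 51%; this step's class, at -37.5 kcal/mol, is of the first third; for related steps textbooks know this direction, the more downhill the earlier the saddle point, as the Hammond postulate; inside this step's own class, as said, the halves do not show it. Eight of ten or more of the steps of this step's class keep within 6 points of its median; allow for as much on a next step of the class.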